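Let us write the step on the board: `CC(C)(C)[C@H:2]1[C:1](C)=[CH:6][O:4]1>>CC(C)(C)/[CH:2]=[C:1](/C)[CH:6]=[O:4]`. We begin with the bonds. O4-C2 breaks, and no bond forms between atoms that start out apart. The remaining work is a reshuffling of bond orders around the same skeleton. C1-C2 rises to a double bond. O4-C6 rises to a double bond. C6-C1 drops to a single bond.

Now the substituents, as drawn. The reactant has a ring of four atoms with one oxygen in it. C2 carries a tert-butyl group and a hydrogen, C1 carries a methyl group, and C6 carries a hydrogen. On the right, the ring has gone, and C6 and O4 make up an aldehyde at the end of the chain.

The step drawn here, read from left to right, is a four-electron ring opening of a 2H-oxete.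

So we ask what looks like a simple question. How high is the barrier between these two structures? And when we say "the barrier", which number do we mean? One saddle point can carry several correct numbers, so we had better fix our terms. One convention comes before any value: unless something else is named, an energy here is an electronic energy at ωB97M-V/def2-TZVP on geometries from B3LYP-D3(BJ)/def2-SVP in the gas phase, and a barrier is counted from the reactant at its lowest located minimum. On that footing, the saddle point sits at a barrier of 33.2 kcal/mol in electronic energy above the reactant at its lowest located minimum at ωB97M-V/def2-TZVP//B3LYP-D3(BJ)/def2-SVP in the gas phase.

What happens if we keep the geometries and change only the level of theory? On the geometries optimised at B3LYP-D3(BJ)/def2-SVP, the saddle point's and those of the minima on both sides, the barrier in electronic energy above the reactant at its lowest located minimum in the gas phase comes to 29.6 kcal/mol at B3LYP-D3(BJ)/def2-SVP, 29.0 kcal/mol at B3LYP/6-31G(d), 28.0 kcal/mol at B3LYP-D3(BJ)/def2-TZVP, 36.0 kcal/mol at M06-2X/def2-TZVP and 33.2 kcal/mol at ωB97M-V/def2-TZVP.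

Each of these can be set against the level that produced the geometries. We start with the oldest-looking entry on our board. Set against B3LYP-D3(BJ)/def2-SVP, B3LYP/6-31G(d)//B3LYP-D3(BJ)/def2-SVP moves the barrier, counted from the reactant at its lowest located minimum, by 0.7 kcal/mol, which counts as about the same, both in electronic energy in the gas phase. Next we take the one that keeps the functional and changes the basis set. Set against B3LYP-D3(BJ)/def2-SVP, B3LYP-D3(BJ)/def2-TZVP//B3LYP-D3(BJ)/def2-SVP lowers the barrier, counted from the reactant at its lowest located minimum, by 1.7 kcal/mol, both in electronic energy in the gas phase. Then comes the one with a different functional. Set against B3LYP-D3(BJ)/def2-SVP, M06-2X/def2-TZVP//B3LYP-D3(BJ)/def2-SVP raises the barrier, counted from the reactant at its lowest located minimum, by 6.4 kcal/mol, both in electronic energy in the gas phase.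

What does a surrounding continuum do to the same saddle point? We have two media on the board, each with two models. Going from the gas phase to a conductor-like polarizable continuum model of acetonitrile at B3LYP-D3(BJ)/def2-SVP, in electronic energy, lowers the barrier, counted from the reactant at its lowest located minimum, by 1.4 kcal/mol. The second model of that medium stands beside it. Going from the gas phase to the SMD (solvation model based on density) continuum model of acetonitrile at B3LYP-D3(BJ)/def2-SVP, in electronic energy, lowers the barrier, counted from the reactant at its lowest located minimum, by 1.1 kcal/mol. Now we change the medium. Going from the gas phase to a conductor-like polarizable continuum model of toluene at B3LYP-D3(BJ)/def2-SVP, in electronic energy, moves the barrier, counted from the reactant at its lowest located minimum, by 0.7 kcal/mol, which counts as about the same. Again, the second model stands beside it. Going from the gas phase to the SMD (solvation model based on density) continuum model of toluene at B3LYP-D3(BJ)/def2-SVP, in electronic energy, moves the barrier, counted from the reactant at its lowest located minimum, by 0.5 kcal/mol, which counts as about the same.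

Where does the step lead? The path ends with a reaction energy of -15.9 kcal/mol in electronic energy between the minima at the two ends of the path at ωB97M-V/def2-TZVP//B3LYP-D3(BJ)/def2-SVP in the gas phase. The calculation also has a reaction energy of -20.3 kcal/mol in electronic energy between the minima at the two ends of the path at B3LYP-D3(BJ)/def2-SVP in the gas phase.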